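`O=[C:2]([CH:6]=[CH2:9])[CH2:8]O`

Four atoms, C2, C6, C9 and C8, make up the ring of the reacting atoms at the saddle point of this step: `O=[C:2]([CH:6]=[CH2:9])[CH2:8]O>>O=[C:2]=[CH:6][CH2:9][CH2:8]O`. This step is classed by the bonds that change in it: a carbon-carbon bond forms, a carbon-carbon bond breaks, a carbon-carbon single bond becomes a double bond and a carbon-carbon double bond becomes a single bond; the other members are steps that start from one molecule, taken from two public data sets and computed anew, that share this pattern. The class takes in which changing bonds share an atom and leaves out all else in a structure; in size the members go up to 10 non-hydrogen atoms.

What is the starting molecule? It is an open-chain ketone of four carbons, with C2 as its carbonyl carbon. One neighbour of C2 is C6, a vinyl carbon that bears one hydrogen and is double-bonded to the terminal methylene carbon C9. The other neighbour of C2 is C8, a methylene carbon that bears a hydroxyl group. C8 and C9 share no bond in this molecule, and C2 and C6 stand between them in the chain.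

Which bonds change, and between which atoms? The bond from the carbonyl carbon to the hydroxyl-bearing carbon, C8-C2, breaks. The new bond, C8-C9, forms at the terminal methylene carbon of the vinyl group. Within the chain, C2-C6 rises to a double bond and C6-C9 drops to a single bond.

What is new in the product? It is a ketene: C2 now bears the oxygen and C6 through two double bonds, and has no third neighbour. C6 bears one hydrogen and a two-carbon chain, whose C9 is joined to C8.

Measured from the minimum at the reactant end of the path, the two barriers share one level, B3LYP-D3(BJ)/def2-SVP, which also gave geometries and harmonic frequencies; the gas counts as ideal, 1 atm, 298.15 K; in this class one molecule passes through the saddle point. To reach a free energy of activation the electronic barrier is corrected for zero-point energy, for thermal enthalpy and, through minus the temperature times its change, for entropy. This step's barrier goes from 83.8 kcal/mol in electronic energy to 81.9 kcal/mol in free energy: by -1.9 kcal/mol. 812 steps counted for the class: a median correction of -2.1 kcal/mol, four in five between -3.8 kcal/mol and -0.1 kcal/mol; this step's correction lies inside that range. To estimate a further step of this class, take 2.1 kcal/mol off its electronic barrier and expect to be within 2.0 kcal/mol, as for at least four in five counted steps. The rule's answer for this step is 81.7 kcal/mol, the calculated barrier 81.9 kcal/mol; they part by 0.2 kcal/mol: inside the margin.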